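The forecaster could see the structures, the bonds that change, the level of theory and the medium, and it could see no number from the calculation. The step as drawn is `C[Si](C)(C)C[C:7]1=[CH:8][C@H:9](C)[N:6]=[N:1][CH2:3]1>>C[Si](C)(C)C[C:7](/[CH:8]=[CH:9]\C)=[CH2:3].[N:1]#[N:6]`. As drawn, from left to right, this step is a retro-Diels-Alder loss of dinitrogen from a 3,6-dihydropyridazine to a diene. The reactant is a six-membered ring with one carbon-carbon and one nitrogen-nitrogen double bond. C7 carries the trimethylsilylmethyl group, C9 carries a methyl group, and C3 is a bare methylene. Two bonds break, C9-N6 and C3-N1, and N1 and N6 leave as dinitrogen. C7-C3 and C9-C8 rise to double bonds, C8-C7 drops to a single bond, and the remaining carbon chain is a diene.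

The forecaster reasoned that the nitrogen-nitrogen triple bond would pull the step strongly downhill, so the transition state should come early. The forecaster pictured the two carbon-nitrogen bonds as stretched and the new bonds as only partly developed. The forecaster argued that the methyl group would stabilise the carbon end of C9-N6 as that bond breaks, and it expected C9-N6 to be the longer and more advanced bond at the transition state. The forecaster judged that the silicon in the side chain would have little effect on the C3-N1 cleavage, and it expected a shorter C3-N1 as a result. The forecaster mistakenly reasoned that loss of dinitrogen from this kind of ring would need moderate heating, when such rings are known to lose dinitrogen at or below room temperature, and it expected the alkyl substitution to lower the barrier a little from that of the parent.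

The calculation starts from the optimised reactant, with C9-N6 at 1.50 Å at the reactant end of the path and C3-N1 at 1.50 Å. Stretching those two bonds leads to a transition state with a single imaginary frequency of 551i cm-1. Of the stretching of the two breaking bonds in the imaginary mode, C9-N6 makes up 48%. For the bond at the methyl-bearing carbon, the optimised structure has C9-N6 at 1.84 Å at the transition state. The forecast of 2.20 Å for C9-N6 came out 0.36 Å too long. The bond at the methylene end comes next, with C3-N1 at 1.88 Å. The forecast of 2.05 Å for C3-N1 came out 0.17 Å too long.

Bond orders come next, and the bond orders are of Wiberg's kind, in the IAO basis and the charges are IAO charges, at B3LYP-D3(BJ)/def2-SVP. The two breaking bonds appear as C9-N6 with a bond order of 0.56 at the transition state and C3-N1 with a bond order of 0.56. Within the carbon frame the structure shows C9-C8 with a bond order of 1.26, C7-C3 with a bond order of 1.27 and C8-C7 with a bond order of 1.53. Between the two nitrogen atoms lies N1-N6 with a bond order of 2.36. C9-N6 stands at 40% of its change in bond order, and C3-N1 stands at 42% of its change in bond order. C3-N1 and C9-N6 are about equally far along at the transition state. On average the two breaking bonds stand at 41% of their change in bond order at the transition state. The blind forecast that the transition state would be early does not hold: the transition state is central. Along the path the bonds change in one stage.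

The energies of the step remain. Barriers are counted from the reactant at its lowest located minimum; unless something else is named they are given in electronic energy, in the gas phase, at ωB97M-V/def2-TZVP//B3LYP-D3(BJ)/def2-SVP. The overall step carries a reaction energy of -31.2 kcal/mol in electronic energy between the separate, relaxed molecules of the two sides at ωB97M-V/def2-TZVP//B3LYP-D3(BJ)/def2-SVP in the gas phase. Reaching the transition state means crossing a barrier in electronic energy above the reactant at its lowest located minimum at ωB97M-V/def2-TZVP//B3LYP-D3(BJ)/def2-SVP in the gas phase that comes to 18.7 kcal/mol. The blind forecast of 29.0 kcal/mol for the barrier in electronic energy above the reactant at its lowest located minimum at ωB97M-V/def2-TZVP//B3LYP-D3(BJ)/def2-SVP in the gas phase came out 10.3 kcal/mol too high.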